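Reacting atoms and what sits on them, from the drawing: `C1CC12[CH:9]=[CH:8][CH:4]=[CH:2]2.C1CC([CH:5]=[O:3])C1>>C1CC([C@H:5]2[C@H:9]3C4(CC4)[C@H:2]([CH:4]=[CH:8]3)[O:3]2)C1`. On the left, C9, C8, C4 and C2 make a chain of four carbons, each carrying one hydrogen. C9 and C2 are the ends of that chain, and both are bonded to the same spiro carbon, which closes a five-membered ring and also belongs to a three-membered ring. In the second molecule, C5 carries the cyclobutyl group and one hydrogen and is double-bonded to O3, and O3 carries nothing else.

Two bonds must form: C9-C5 and C2-O3. C5-O3 drops to a single bond. C9-C8 and C4-C2 each drop to a single bond, and C8-C4 rises to a double bond. In the product, C9 and C2 are bridgeheads. One bridge is C5 and O3, another is C8 and C4, and the third is the spiro carbon alone. The cyclobutyl group stays on C5.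

As drawn, from left to right, this step is a hetero-Diels-Alder reaction of a diene with a heterodienophile.

At the saddle point the reacting atoms form a ring of six atoms, and the transition state is exo, with cyclobutyl as the reference group. The saddle point and the minima on both sides were optimised at B3LYP-D3(BJ)/def2-SVP, and every other level here is a single point on those structures. Open questions for these notes: how high is this saddle point, and how far does that number differ from level to level?

Here the level is B3LYP-D3(BJ)/def2-SVP in the gas phase, energies are told in electronic energy and a barrier is measured from the separated molecules, save where something else is named.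

Take the basis set on its own to begin with: in electronic energy in the gas phase, the change from B3LYP-D3(BJ)/def2-SVP to B3LYP-D3(BJ)/def2-TZVP//B3LYP-D3(BJ)/def2-SVP raises the barrier, counted from the separated molecules, by 4.1 kcal/mol. The remaining levels each change the functional and the basis set at once. Next, in electronic energy in the gas phase, the change from B3LYP-D3(BJ)/def2-SVP to PBE0-D3(BJ)/def2-TZVP//B3LYP-D3(BJ)/def2-SVP moves the barrier, counted from the separated molecules, by 0.2 kcal/mol: the two values count as about the same. Then, in electronic energy in the gas phase, the change from B3LYP-D3(BJ)/def2-SVP to ωB97M-V/def2-TZVP//B3LYP-D3(BJ)/def2-SVP raises the barrier, counted from the separated molecules, by 3.0 kcal/mol. And then, in electronic energy in the gas phase, the change from B3LYP-D3(BJ)/def2-SVP to ωB97X-D/def2-TZVP//B3LYP-D3(BJ)/def2-SVP raises the barrier, counted from the separated molecules, by 5.2 kcal/mol.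

Those were differences from the geometry's own level. What are the heights themselves, in the same order of levels? Keeping the structures of the saddle point and of the minima on both sides as B3LYP-D3(BJ)/def2-SVP gave them, the barrier in electronic energy above the separated molecules in the gas phase is 20.9 kcal/mol at B3LYP-D3(BJ)/def2-SVP, 25.0 kcal/mol at B3LYP-D3(BJ)/def2-TZVP, 20.7 kcal/mol at PBE0-D3(BJ)/def2-TZVP, 23.9 kcal/mol at ωB97M-V/def2-TZVP and 26.1 kcal/mol at ωB97X-D/def2-TZVP.

Now the other end of the step: where does the product side lie against the reactant side at each level? The starting value is a reaction energy of -4.8 kcal/mol in electronic energy between the separate, relaxed molecules of the two sides at B3LYP-D3(BJ)/def2-SVP in the gas phase. Next to it stands a reaction energy of 2.0 kcal/mol in electronic energy between the separate, relaxed molecules of the two sides at B3LYP-D3(BJ)/def2-TZVP//B3LYP-D3(BJ)/def2-SVP in the gas phase. Then comes a reaction energy of -8.3 kcal/mol in electronic energy between the separate, relaxed molecules of the two sides at PBE0-D3(BJ)/def2-TZVP//B3LYP-D3(BJ)/def2-SVP in the gas phase. The calculation also gives a reaction energy of -7.6 kcal/mol in electronic energy between the separate, relaxed molecules of the two sides at ωB97M-V/def2-TZVP//B3LYP-D3(BJ)/def2-SVP in the gas phase. The row closes with a reaction energy of -4.7 kcal/mol in electronic energy between the separate, relaxed molecules of the two sides at ωB97X-D/def2-TZVP//B3LYP-D3(BJ)/def2-SVP in the gas phase.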